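At the reactant end of the path, before any bond has started to change, one bicyclic molecule stands on the left and two separate molecules on the right: `COC(=O)[C:8]1=[C:3](N(C)C(C)=O)[C@@H:7]2O[C@H:6]1[CH:5]=[CH:2]2>>COC(=O)[C:8]#[C:3]N(C)C(C)=O.o1[cH:7][cH:2][cH:5][cH:6]1`. As drawn, from left to right, this step is a retro-Diels-Alder loss of an alkyne from a 7-oxanorbornadiene to a furan. The reactant, `COC(=O)[C:8]1=[C:3](N(C)C(C)=O)[C@H:7]2[CH:2]=[CH:5][C@@H:6]1O2`, has two bridgehead carbons, C6 and C7, each bearing one hydrogen. Three bridges join them: a lone oxygen atom, the two-carbon bridge of C5 and C2, and the two-carbon bridge of C8 and C3. Each carbon bridge holds a carbon-carbon double bond, C2-C5 in the one and C8-C3 in the other. C6 is bonded to C5 and C8, and C7 is bonded to C2 and C3. The path through the carbons alone gives a six-membered ring of C3, C8, C6, C5, C2 and C7, and each path through the oxygen gives a five-membered ring. C5 and C2 carry one hydrogen each. C8 bears a methyl ester group, with its carbonyl carbon bonded directly to C8. C3 bears an amide nitrogen, which carries a methyl group and an acetyl group. The two ends of the substituted double bond therefore differ as drawn, and so do the two bonds that tie this bridge to the bridgeheads: C7-C3 joins a bridgehead to the carbon with the nitrogen, and C6-C8 joins the other bridgehead to the carbon with the ester. These are the two bonds that break, and no new bond forms. The substituted bridge leaves as `COC(=O)[C:8]#[C:3]N(C)C(C)=O`, in which C8-C3 is a triple bond, with the ester group still on C8 and the amide nitrogen still on C3. What remains is `[cH:5]1[cH:2][cH:7]o[cH:6]1`, an unsubstituted five-membered ring of the oxygen, C7, C2, C5 and C6. In that ring, C7-C2 rises to a double bond, C5-C6 rises to a double bond, and C2-C5 drops to a single bond. Both carbon-oxygen bonds of the bridge remain as ring bonds of the product. How far a bond has come means the share that it has made of its change in Wiberg bond order between the path's two ends; energies are electronic, at B3LYP-D3(BJ)/def2-SVP, in the gas phase, counted from the minimum at the reactant end of the path. 33.4 kcal/mol is the barrier, +9.1 kcal/mol the reaction energy. The saddle point has C7-C3 at 2.47 Å (bond order 0.26) and C6-C8 at 1.94 Å (bond order 0.47). The 90 steps of its class, computed alike, have a median of 60% for how far the two breaking bonds have come at the saddle point, and eight of ten lie between 59% and 62%; here it is 61% on the mean: this step lies at the upper edge of that span, within a point of its end. These steps split at their median reaction energy, +11.2 kcal/mol: the less uphill half has its saddle points at a median of 60%, the other half at 61%: within a point of each other: in this class the two halves do not part; this step is of the less uphill half. Its class beside two others computed alike, in the order of their median reaction energies; each gives that median and the median of how far the bonds have come at the saddle points: a Curtius rearrangement, 165 steps: -47.7 kcal/mol, 35%; a [2+2] cycloaddition of a ketene with a carbonyl compound to a beta-lactone, 342 steps: -30.7 kcal/mol, 34%; this step's class, 90 steps: +11.2 kcal/mol, 60%. On a next step of this step's class allow for 2 points to either side of the class's median: eight of ten or more of its steps lie within that. On the same geometries the more reliable ωB97M-V/def2-TZVP gives this step a barrier of 41.1 kcal/mol and a reaction energy of +13.9 kcal/mol. At ωB97M-V/def2-TZVP the median reaction energy for this step's class would be about +14 kcal/mol in place of +11.2 kcal/mol. At ωB97M-V/def2-TZVP the median reaction energy for the Curtius rearrangement would be about -56 kcal/mol in place of -47.7 kcal/mol.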